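Which number is the barrier of this step, when several get quoted?

Let us start with the bonds in `C1C[N+:5]([O-:3])=[CH:4]C1.C[C:1]#[C:2]C1CCC1>>C[C:1]1=[C:2](C2CCC2)[O:3][N:5]2CCC[C@H:4]21`. C4-C1 forms and O3-C2 forms. C4-N5 drops to a single bond, and C1-C2 drops to a double bond. On the left, O3 is bonded to N5, with a negative formal charge on O3 and a positive one on N5, and C4 and N5 belong to a ring of five atoms. In the alkyne, C1 carries the methyl group and C2 carries the cyclobutyl ring. The new ring of the product holds C1, C2, O3, N5 and C4.

The step drawn here, read from left to right, is a 1,3-dipolar cycloaddition of a nitrone to an alkyne.

Between these two ends lies a saddle point. How high is it? In which kind of energy do we state that height, and from which zero do we count it? Each choice gives a correct number for the same structure, so let us walk through them patiently.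

We need a convention to begin with: unless the sentence names something else, read every energy as electronic energy at ωB97M-V/def2-TZVP on geometries from B3LYP-D3(BJ)/def2-SVP in the gas phase and every barrier as measured from the separated molecules. Read this way, the step has a barrier of 14.6 kcal/mol above the separated molecules, in electronic energy at ωB97M-V/def2-TZVP//B3LYP-D3(BJ)/def2-SVP in the gas phase.

Now take the kinds of energy one at a time, keeping the zero fixed. The vibrations enter with a barrier of 15.7 kcal/mol above the separated molecules, in electronic energy with zero-point energy at ωB97M-V/def2-TZVP//B3LYP-D3(BJ)/def2-SVP in the gas phase. Next on the ladder comes a barrier of 15.1 kcal/mol above the separated molecules, in enthalpy at ωB97M-V/def2-TZVP//B3LYP-D3(BJ)/def2-SVP in the gas phase. The step then shows a barrier of 29.4 kcal/mol above the separated molecules, in free energy (harmonic, 1 atm) at ωB97M-V/def2-TZVP//B3LYP-D3(BJ)/def2-SVP in the gas phase. The low modes get their own treatment in a barrier of 29.5 kcal/mol above the separated molecules, in free energy (low modes after Grimme, 1 atm) at ωB97M-V/def2-TZVP//B3LYP-D3(BJ)/def2-SVP in the gas phase.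

One choice remains on this ladder. The standard state of a dissolved species is the reference concentration at which its free energy is stated, fixed for every species alike, where a gas takes a reference pressure. With that reference, the step has a barrier of 27.5 kcal/mol above the separated molecules, in free energy (harmonic, 1 M) at ωB97M-V/def2-TZVP//B3LYP-D3(BJ)/def2-SVP in the gas phase. The low-mode counterpart is a barrier of 27.6 kcal/mol above the separated molecules, in free energy (low modes after Grimme, 1 M) at ωB97M-V/def2-TZVP//B3LYP-D3(BJ)/def2-SVP in the gas phase.

Everything so far counts from the separated molecules. The two partners can also meet in a complex, and that minimum at the reactant end of the path is a starting point of its own. Counted from there, the step has a barrier of 22.0 kcal/mol above the complex of the two partners, in electronic energy at ωB97M-V/def2-TZVP//B3LYP-D3(BJ)/def2-SVP in the gas phase. The same zero gives a barrier of 23.7 kcal/mol above the complex of the two partners, in free energy (low modes after Grimme, 1 atm) at ωB97M-V/def2-TZVP//B3LYP-D3(BJ)/def2-SVP in the gas phase. Counted from the complex of the two partners the barrier in electronic energy at B3LYP-D3(BJ)/def2-SVP in the gas phase is 9.4 kcal/mol higher than counted from the separated molecules. Keep basis-set superposition in mind: with a double-zeta basis, partners that sit close use each other's basis functions, so the complex and the saddle point both come out a few kcal/mol too low relative to the separated molecules.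

Where does the step lead? The path shows a -37.2 kcal/mol reaction energy between the minima at the two ends of the path, in electronic energy at B3LYP-D3(BJ)/def2-SVP in the gas phase. It also shows a -40.9 kcal/mol reaction energy between the minima at the two ends of the path, in electronic energy at ωB97M-V/def2-TZVP//B3LYP-D3(BJ)/def2-SVP in the gas phase.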